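`C/[N:7]=[N+:8](\C)[N-:4]C(=O)C(F)(F)F.COC(=O)[CH:1]=[CH2:3]`

The question is what happens to the addition of a dipole to an acrylate when the group on N4 is trifluoroacetyl in one member and methoxycarbonyl in the other. The two dipoles are drawn as `C/[N:7]=[N+:8](\C)[N-:4]C(=O)C(F)(F)F` and `COC(=O)[N-:4]/[N+:8](C)=[N:7]/C`, and the partner in both is `COC(=O)[CH:1]=[CH2:3]`. In each dipole N4 bears the formal negative charge, N8 bears the formal positive charge and a methyl group, and N7 bears a methyl group of its own. On the acrylate, C1 bears the ester group and C3 is the methylene end. The varied group stands directly on N4, an atom that gains a bond. The new bonds are N4-C3 and N7-C1, while N7-N8 and C1-C3 each drop to a single bond. The product is a five-membered ring of three nitrogens and two carbons.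

The forecaster reasoned that both groups would draw charge out of N4 into their carbonyl. It thought the trifluoroacetyl group would do so far more strongly. The forecaster assumed the dipole would act as the nucleophile toward the acrylate and that N4-C3 would have to lead. The forecaster argued that a weaker push from N4 should mean a higher barrier. It reasoned that the extra delocalisation would also stabilise the trifluoroacetyl dipole at the start. The forecaster concluded that the methoxycarbonyl member would have the lower barrier, and it guessed the size of the gap.

Barriers are counted from the separated molecules; unless something else is named they are given in electronic energy, in the gas phase, at ωB97M-V/def2-TZVP//B3LYP-D3(BJ)/def2-SVP. The blind forecast that the methoxycarbonyl member would have the lower barrier holds: the barrier in electronic energy above the separated molecules at ωB97M-V/def2-TZVP//B3LYP-D3(BJ)/def2-SVP in the gas phase for the trifluoroacetyl member, 5.6 kcal/mol, is higher than that for the methoxycarbonyl member, 2.6 kcal/mol. From one member to the other, the barrier in electronic energy above the separated molecules at ωB97M-V/def2-TZVP//B3LYP-D3(BJ)/def2-SVP in the gas phase of the methoxycarbonyl member lies 3.0 kcal/mol below that of the trifluoroacetyl member. For the size of that gap, the blind forecast of 2.5 kcal/mol for the gap by which the methoxycarbonyl member would lie below the other, both barriers taken in electronic energy above the separated molecules at ωB97M-V/def2-TZVP//B3LYP-D3(BJ)/def2-SVP in the gas phase, came out 0.5 kcal/mol too small, which counts as a hit.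

The transition states come next. The bond orders are of Wiberg's kind, in the IAO basis and the charges are IAO charges, at B3LYP-D3(BJ)/def2-SVP. The varied group stands on N4, and the bond to ask about is N4-C3. Here the two members are about the same in the N4-C3 distance, the charge on N7, the charge on N4, the charge on C1 and the charge on C3, all at the transition state. The other new bond, N7-C1, closes at the opposite end of the dipole, onto the carbon with the ester group. At this bond, N7-C1 at the transition state of the methoxycarbonyl member, 2.40 Å, is longer than that bond at the transition state of the trifluoroacetyl member, 2.27 Å. Within each member the two new bonds can be set side by side. N7-C1 at the transition state of the trifluoroacetyl member, 2.27 Å, is longer than N4-C3, 1.94 Å. N7-C1 at the transition state of the methoxycarbonyl member, 2.40 Å, is longer than N4-C3, 1.92 Å, and at the transition state of the methoxycarbonyl member, N7-C1 is less advanced than N4-C3. As for the position of the step on the path, the transition state is early in both members. Turning to the products, the reaction energy in electronic energy between the separate, relaxed molecules of the two sides at ωB97M-V/def2-TZVP//B3LYP-D3(BJ)/def2-SVP in the gas phase for the trifluoroacetyl member, -44.1 kcal/mol, and that for the methoxycarbonyl member, -43.7 kcal/mol, are about the same. A second pair of barriers stands beside the first: the barrier in electronic energy above the separated molecules at B3LYP-D3(BJ)/def2-SVP in the gas phase for the trifluoroacetyl member, -3.3 kcal/mol, is higher than that for the methoxycarbonyl member, -5.0 kcal/mol.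

And the N7-C1 distance at the transition state, set beside the barrier?

In this pair the lower barrier in electronic energy above the separated molecules at ωB97M-V/def2-TZVP//B3LYP-D3(BJ)/def2-SVP in the gas phase goes with the longer N7-C1 distance at the transition state.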